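Study notes on this step, so I can rebuild it from the drawing later. Start at the reactant end: two separate molecules, no new bond yet. `CC(=O)[N-:6]/[N+:3](C)=[N:1]/C.COC[C:9]#[CH:5]>>COC[C:9]1=[CH:5][N:1](C)[N:3](C)[N:6]1C(C)=O`

As drawn, from left to right, this step is a 1,3-dipolar cycloaddition of an azimine to an alkyne.

Read the chain in `CC(=O)[N-:6]/[N+:3](C)=[N:1]/C` atom by atom. N1 carries a methyl group and is double-bonded to N3. N3 carries the other methyl group and the formal positive charge, and it is single-bonded to N6. N6 carries the formal negative charge and the acetyl group. The other partner, `COC[C:9]#[CH:5]`, is a terminal alkyne: C5 carries the hydrogen, C9 carries the methoxymethyl group, and a triple bond joins the two.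

On the right of the arrow N1 is bonded to C5 and N6 to C9, so two bonds form, N1-C5 and N6-C9, and the two ends of the nitrogen chain are tied across the alkyne. The drawn product holds a five-membered ring of three nitrogens in a row and two carbons. N1-N3 drops to a single bond. C5-C9 is drawn double there, with the methoxymethyl group still on C9 and the acetyl group still on N6. N3 and N6 carry no formal charge in that drawing.

Conventions for everything below: the level is B3LYP-D3(BJ)/def2-SVP in the gas phase, the energies are given in electronic energy and a barrier is counted from the complex of the two partners, unless something else is named. Also, charges are IAO charges and bond orders are Wiberg bond orders in the IAO basis.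

The pairs to watch are N1 with C5 and N6 with C9. 3% into the stretch of the path in which the bonds change, the electronic energy at B3LYP-D3(BJ)/def2-SVP in the gas phase stands at 5.7 kcal/mol above the complex of the two partners; N1-C5 is 2.53 Å long (bond order 0.07), N6-C9 is 2.63 Å long (0.06).

Where does the transition state lie? The transition state comes at 39% of the stretch of the path in which the bonds change. How long are N1-C5 and N6-C9 at that spot? 39% into the stretch of the path in which the bonds change, the electronic energy at B3LYP-D3(BJ)/def2-SVP in the gas phase stands at 11.8 kcal/mol above the complex of the two partners; N1-C5 is 2.11 Å long (bond order 0.35), N6-C9 is 2.26 Å long (0.26).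

How high is that saddle point? The calculation gives an 11.8 kcal/mol barrier in electronic energy above the complex of the two partners at B3LYP-D3(BJ)/def2-SVP in the gas phase. Beside it stands a 15.2 kcal/mol barrier in electronic energy above the complex of the two partners at ωB97M-V/def2-TZVP//B3LYP-D3(BJ)/def2-SVP in the gas phase.

Early or late, going by the bonds? Early or late is judged here by the bond orders: on average the two forming bonds have come 29% of their way at the transition state (early under 40%, late over 60%), which makes it early; the place on the way, in per cent of the stretch, is a second measure. Along the path the bonds change in one stage.

Back to N1-C5 and N6-C9, now on the product side of the transition state. 98% into the stretch of the path in which the bonds change, the electronic energy at B3LYP-D3(BJ)/def2-SVP in the gas phase stands at 34.9 kcal/mol below the complex of the two partners; N1-C5 is 1.45 Å long (bond order 1.06), N6-C9 is 1.56 Å long (0.90). The point at 98% of that stretch is not the path's end: its energy stands 18.0 kcal/mol above the minimum at the product end of the path. The calculation finds a reaction energy of -52.9 kcal/mol in electronic energy between the minima at the two ends of the path at B3LYP-D3(BJ)/def2-SVP in the gas phase.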